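`CCO[C:4](=[O:5])[C@H:9](C)[Si:1](C)(C)C>>CCO/[C:4]([O:5][Si:1](C)(C)C)=[CH:9]\C`

`C[C@H:9]([C:4](CC#N)=[O:5])[Si:1](C)(C)C>>C/[CH:9]=[C:4](\CC#N)[O:5][Si:1](C)(C)C`

The pair shown is made of two reactions of a single class: each time, from left to right as drawn, a 1,3-shift of a silyl group from carbon to oxygen.

Both the ethoxy member and the cyanomethyl member have the same reacting unit on the left-hand side: a carbonyl carbon C4, double-bonded to O5 and single-bonded to C9, with C9 bearing a methyl group, a hydrogen and a trimethylsilyl group attached through Si1. On the right-hand side of both, the new Si1-O5 bond is present and the Si1-C9 bond is gone; C9-C4 rises to a double bond and C4-O5 drops to a single bond. The left-hand side of the ethoxy member is an ethyl ester and its right-hand side a silyl ketene acetal. The left-hand side of the cyanomethyl member is a ketone and its right-hand side a silyl enol ether. The one group that is changed is the remaining substituent on C4: ethoxy in the ethoxy member, bonded through its oxygen, and cyanomethyl in the cyanomethyl member, bonded through its methylene carbon, which carries the cyano group. On both sides of each reaction, this group sits directly on C4, an atom whose bonds change.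

What is compared throughout is the electronic reaction energy in the gas phase; lower means further towards the negative; at 1.0 kcal/mol or less apart, two reaction energies are too close to call; structures are not part of the comparison: reactants and products are those optimised at B3LYP-D3(BJ)/def2-SVP for both levels; either member's reaction energy is a difference between the reactant and the product, each at its lowest located minimum: right-hand side less left-hand side.

For the reaction energy at B3LYP-D3(BJ)/def2-SVP the calculation returns 6.1 kcal/mol for the ethoxy member and -9.4 kcal/mol for the cyanomethyl member; the cyanomethyl member's reaction energy is the lower of the two, by 15.5 kcal/mol.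

At ωB97M-V/def2-TZVP the reaction energy of the ethoxy member is 4.8 kcal/mol and that of the cyanomethyl member -11.0 kcal/mol; the difference comes to 15.8 kcal/mol, and the lower value belongs to the cyanomethyl member.

The difference, the cyanomethyl member's reaction energy less the ethoxy member's, is itself a reaction energy: that of a formal exchange, the cyanomethyl member's reaction run forwards and the ethoxy member's run backwards.

Putting ωB97M-V/def2-TZVP in place of B3LYP-D3(BJ)/def2-SVP shifts the ethoxy member's reaction energy by -1.3 kcal/mol and the cyanomethyl member's by -1.6 kcal/mol; the difference was -15.5 kcal/mol and becomes -15.8 kcal/mol: a change of 0.3 kcal/mol.

From 185 reactions of this class 196 pairs were formed and counted: by size, reaction energies shift by 1.6 kcal/mol in the median and differences change by 0.6 kcal/mol; eight in ten differences change by no more than 1.2 kcal/mol; a lower member is named at B3LYP-D3(BJ)/def2-SVP in 145 pairs; at ωB97M-V/def2-TZVP that member stays lower in 129, gives way in none, and the call is too close in 16; this pair is one of the pairs counted for the class.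

Given a further pair from this class, take the difference at ωB97M-V/def2-TZVP to be its value at B3LYP-D3(BJ)/def2-SVP: within 1.2 kcal/mol of that value eight times out of ten; the ranking is kept in 129 of 145 ranked pairs; for a single reaction energy the median shift is 1.6 kcal/mol: at least twice a difference's 0.6 kcal/mol; whether either level is right in itself, these counts do not say.

Carried over unchanged, this pair's difference would be off by 0.3 kcal/mol, within the 1.2 kcal/mol allowed; and the cyanomethyl member keeps the lower reaction energy from B3LYP-D3(BJ)/def2-SVP to ωB97M-V/def2-TZVP.

How often such an estimate holds was counted on some computed cases of the class; for further cases it may hold less often.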